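Groups at the reacting atoms, straight off the drawing: `[F:3][C:7][F:1].CC(C)(c1cccc(C#N)c1)[C:5]#[CH:2]>>CC(C)(c1cccc(C#N)c1)[C:5]1=[CH:2][C@@:7]1([F:3])[F:1]`. C7 carries two fluorines, F3 and F1, and nothing else; that is all of `F[C]F`, difluorocarbene. The other partner, `[CH:2]#[C:5]C(C)(C)c1cccc(C#N)c1`, is a terminal alkyne. Its end carbon C2 bears one hydrogen. Its inner carbon C5 bears a quaternary carbon, which holds two methyl groups and a phenyl ring. That ring has a cyano group meta to the quaternary carbon. The two alkyne carbons therefore differ as drawn: a hydrogen on C2, a carbon substituent on C5. The methyl groups and the phenyl ring sit one atom away from C5, and the cyano group sits out on the phenyl ring.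

As drawn, from left to right, this step is an addition of a singlet carbene to an alkyne (a cyclopropene forms).

Now the bookkeeping for my own later use. Two bonds form, C7-C2 and C7-C5, and both start from the same carbon. C7 has two neighbours in the carbene and four in the product: F3, F1, C2 and C5. C2-C5 starts as the alkyne triple bond and drops to a double bond in `CC(C)([C:5]1=[CH:2][C:7]1([F:3])[F:1])c1cccc(C#N)c1`. Every atom of the two reactants is still present in the product, and nothing leaves. The product is a difluorocyclopropene, and its three-membered ring is made of C2, C5 and C7. In that ring, C2 and C5 are the two alkene carbons, and C7 is the saturated corner with both fluorines on it.

Substituents, checked once more on the product side: C2 still bears its hydrogen. C5 still bears the quaternary carbon, now outside the new ring. The two methyl groups, the phenyl ring and the cyano group are drawn the same on both sides of the arrow, and the carbon-nitrogen triple bond of the cyano group stays as it is. The bonds to watch along the path are therefore C7-C2 and C7-C5, the two that link the carbene carbon to the alkyne carbons.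

Energies are electronic, at B3LYP-D3(BJ)/def2-SVP in the gas phase, counted from the complex of the two partners; how far a bond has come means the share made of its change in Wiberg bond order between the path's two ends. This step's barrier is 8.9 kcal/mol and its reaction energy -53.1 kcal/mol. The saddle point has C7-C2 at 2.53 Å (bond order 0.35) and C7-C5 at 1.95 Å (bond order 0.41). On the mean the two forming bonds have come 37% of their way at the saddle point; the 83 steps of its class computed alike show a median of 25%, eight of ten between 19% and 36%: this step lies at the upper edge of that span, within a point of its end. Up to a reaction energy of -66.5 kcal/mol, their median, these steps make up the more downhill half, with saddle points at a median of 25%; the other half at 28%: in this class the bonds have come less far at the saddle points of the more downhill steps; this step is of the less downhill half. Three classes computed alike, in the order of their median reaction energies, each with that median and with the median of how far the bonds have come at its saddle points: this step's own class, 83 steps: -66.5 kcal/mol, 25%; 219 steps of the kind a Diels-Alder reaction of an azine with an alkene: -6.8 kcal/mol, 42%; 294 steps of the kind a loss of carbon monoxide from a furan-2,3-dione to an alpha-oxoketene: +19.0 kcal/mol, 68%. On a next step of this step's class allow for 11 points to either side of the class's median: eight of ten or more of its steps lie within that; less far the more downhill that next step is. On the same geometries the more reliable ωB97M-V/def2-TZVP gives this step a barrier of 14.6 kcal/mol and a reaction energy of -46.9 kcal/mol. At ωB97M-V/def2-TZVP the median reaction energy for this step's class would be about -62 kcal/mol in place of -66.5 kcal/mol. At ωB97M-V/def2-TZVP the median reaction energy for the Diels-Alder reaction of an azine with an alkene would be about -13 kcal/mol in place of -6.8 kcal/mol.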